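Let us start with what sits on the reacting atoms in `C[N+:9](=[CH2:2])[CH2-:5].C[C:1]#[C:7]c1ccc(F)cc1>>C[N:9]1[CH2:2][C:1](C)=[C:7](c2ccc(F)cc2)[CH2:5]1`. N9 carries a methyl group, a formal positive charge and the two methylene ends C2 and C5, and C5 bears the formal negative charge. On the other molecule a triple bond joins C1 and C7. C1 carries a methyl group, and C7 carries a para-fluorophenyl ring. Partner A is `[CH2:2]=[N+:9]([CH2-:5])C`, which bears C2, C5 and N9, and partner B is `C[C:1]#[C:7]c1ccc(F)cc1`, which bears C1 and C7.

The step drawn here, read from left to right, is a 1,3-dipolar cycloaddition of an azomethine ylide to an alkyne.

What has to change? Two bonds form, C2-C1 and C5-C7. C2-N9 drops to a single bond. The triple bond C1-C7 drops to a double bond. The product is a ring of five atoms: N9, C2, C1, C7 and C5.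

Before any numbers, let us follow what a forecaster made of these drawings. The forecaster reasoned that an ylide of this kind would have a high-lying occupied orbital and would donate into the alkyne. It argued that the aryl ring would lower the accepting orbital only a little and that the methyl group would be mildly donating. The barrier should therefore lie between the low values of electron-poor partners and the high ones of unactivated alkynes. It also reasoned that the linear alkyne would have to bend.

The forecaster then turned to the balance between the two new bonds. It reasoned that the two ylide ends would be alike and that the alkyne would set any imbalance. It expected C7 to take up negative charge more readily, since the aryl ring would spread that charge and the methyl group on C1 would disfavour it. The forecaster expected C2-C1 to be the shorter bond at the transition state and the further along, with C5-C7 a little longer.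

Now let us go to the saddle point itself. The optimised structure has lengths of 2.43 Å for C2-C1 and 2.60 Å for C5-C7 at the transition state. The forecast of 2.20 Å for C2-C1 came out 0.23 Å too short. For the other new bond, the forecast of 2.32 Å for C5-C7 came out 0.28 Å too short.

Lengths are one measure, and bond orders are another. Here the bond orders are of Wiberg's kind, in the IAO basis and the charges are IAO charges, at B3LYP-D3(BJ)/def2-SVP. The two new bonds stand at a C2-C1 bond order of 0.22 at the transition state and a C5-C7 bond order of 0.16. The two forming bonds have made 19% of their change in bond order on average. We can also write down a synchronicity of 0.84 at the transition state. The blind forecast that C2-C1 would be further along than C5-C7 at the transition state has the numbers leaning in its favour: they put C2-C1 ahead, though not by enough on every measure for a firm call. Among the bonds already present, we find a C1-C7 bond order of 2.52 at the transition state, beside a C2-N9 bond order of 1.32 and an N9-C5 bond order of 1.39.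

Where on the path are we? The transition state is early, and the path has a single stage.

Only now do we ask how high the step is. Here what follows is electronic energy at ωB97M-V/def2-TZVP on geometries from B3LYP-D3(BJ)/def2-SVP in the gas phase, with each barrier counted from the separated molecules, wherever nothing else is named. The calculation gives a barrier that comes to 1.7 kcal/mol in electronic energy above the separated molecules at ωB97M-V/def2-TZVP//B3LYP-D3(BJ)/def2-SVP in the gas phase. The blind forecast of 12.0 kcal/mol for the barrier in electronic energy above the separated molecules at ωB97M-V/def2-TZVP//B3LYP-D3(BJ)/def2-SVP in the gas phase came out 10.3 kcal/mol too high. Next to that number we write a barrier that comes to 6.5 kcal/mol in electronic energy above the complex of the two partners at ωB97M-V/def2-TZVP//B3LYP-D3(BJ)/def2-SVP in the gas phase.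

What does it cost to bring each partner into shape? The electronic distortion energy of partner A at B3LYP-D3(BJ)/def2-SVP in the gas phase, 4.2 kcal/mol, is smaller than that of partner B, 6.9 kcal/mol. Against those costs we set an electronic interaction energy of -12.4 kcal/mol between the two distorted partners at the transition state at B3LYP-D3(BJ)/def2-SVP in the gas phase.

One question remains on the board: where does the step end? The calculation closes the step with a -85.1 kcal/mol reaction energy in electronic energy between the separate, relaxed molecules of the two sides at ωB97M-V/def2-TZVP//B3LYP-D3(BJ)/def2-SVP in the gas phase.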